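Question: which bonds change in `C[N+:8]([C-:1](c1cccc(C(F)(F)F)c1)[CH:5]=[CH2:3])=[CH2:2]>>C[N:8]1[C:1](c2cccc(C(F)(F)F)c2)=[CH:5][CH2:3][CH2:2]1`, how far has the step come at its transition state, and at what energy does it run?

C2-C3 has to form, and it is the one new bond as drawn. No bond breaks: N8-C2 drops to a single bond, C5-C3 drops to a single bond, and C1-C5 rises to a double bond. As drawn, from left to right, this step is a 1,5-electrocyclisation of a C-vinyl azomethine ylide.

Now the groups on the reacting atoms. N8 carries the formal positive charge, a methyl group and the methylene carbon C2. C1 carries the formal negative charge, the vinyl unit that ends in the methylene carbon C3, and an aryl ring with a trifluoromethyl group in the meta position. The product is a five-membered ring that holds the nitrogen, with the aryl ring on a carbon of its double bond. The formal charges on N8 and C1 are gone from the product.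

The two methylene ends have to meet. What charges do they carry, and do these shift on the way to the transition state? Bond orders are Wiberg bond orders in the IAO basis and charges are IAO charges, at B3LYP-D3(BJ)/def2-SVP. The calculation shows C2 with a charge of -0.29 e at the reactant end of the path and C2 with a charge of -0.24 e at the transition state. For the other methylene end it shows C3 with a charge of -0.35 e at the reactant end of the path and C3 with a charge of -0.35 e at the transition state.

How long is the forming bond at the saddle point, and how far has it come? The optimised structure has a C2-C3 distance of 2.45 Å, set against a C2-C3 distance of 1.54 Å at the product end of the path. The same bond carries a bond order of 0.41 for C2-C3 at the transition state, and C2-C3 stands at 31% of its change in bond order.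

And what of C1-C5, N8-C2 and C5-C3? The computed structure has a bond order of 1.43 for C1-C5, a bond order of 1.32 for N8-C2 and a bond order of 1.48 for C5-C3.

Where between reactant and product does this point lie? This is an early transition state, and along the path the bonds change in one stage.

How high is the climb, and where does the step end? Energies are given in electronic energy at M06-2X/def2-TZVP//B3LYP-D3(BJ)/def2-SVP in the gas phase, unless something else is named, and a barrier is counted from the reactant at its lowest located minimum. In the calculation the step faces a barrier in electronic energy above the reactant at its lowest located minimum at M06-2X/def2-TZVP//B3LYP-D3(BJ)/def2-SVP in the gas phase that comes to 11.6 kcal/mol. From end to end, the computed step has a -41.8 kcal/mol reaction energy in electronic energy between the separate, relaxed molecules of the two sides at M06-2X/def2-TZVP//B3LYP-D3(BJ)/def2-SVP in the gas phase.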